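The groups at the reacting atoms can be read off `CS[C:4]([O:7][CH2:5][C:9](Cl)=[CH2:8])=[S:6]>>CS[C:4](=[O:7])[S:6][CH2:8][C:9](Cl)=[CH2:5]`: C4 carries a methylthio group, and C9, the middle carbon of the three-carbon chain C5, C9, C8, carries a chlorine atom.

The step drawn here, read from left to right, is a [3,3] rearrangement of an O-allylic thiono compound to the S-allylic thiolo compound, drawn as one step.

What is each molecule? The reactant is a thiocarbonyl compound: C4 holds the sulfur S6 by a double bond and the oxygen O7 by a single bond, and O7 bears the chain through its methylene carbon C5, with C8 as the methylene end of the alkene. The product is a carbonyl compound: O7 is the carbonyl oxygen on C4, and S6 bears the chain through C8, with C5 as the methylene end of the alkene.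

Which bonds are new, and which are gone? S6-C8 forms and O7-C5 breaks. C4-O7 rises to a double bond, S6-C4 drops to a single bond, C5-C9 rises to a double bond, and C9-C8 drops to a single bond.

A reaction energy is the difference between the reactant and the product, each at its lowest located minimum; both levels are run on one set of geometries, from B3LYP-D3(BJ)/def2-SVP; the energies are electronic, in the gas phase.

The reaction energy of this step is -13.6 kcal/mol at B3LYP-D3(BJ)/def2-SVP, -15.0 kcal/mol at ωB97M-V/def2-TZVP; that is a shift of -1.4 kcal/mol.

In this class, with 344 steps counted, the same change of level shifts the reaction energy by -1.3 kcal/mol in the median, by -1.9 kcal/mol to -0.8 kcal/mol in eight of ten; among those counted, this step lies inside that span.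

For a further step of this class, take 1.3 kcal/mol off the value at B3LYP-D3(BJ)/def2-SVP, and the result estimates that step's reaction energy at ωB97M-V/def2-TZVP; 0.6 kcal/mol is the margin, as far as that span reaches from the median; the margin is on the shift between the two levels alone, not on how accurate either level is.

This step by the rule: -13.6 kcal/mol less 1.3 kcal/mol comes to -14.9 kcal/mol; the value computed at ωB97M-V/def2-TZVP is -15.0 kcal/mol, a gap of 0.1 kcal/mol, inside the margin.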